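Start with the bonds that have to be made and broken, and read them straight off the labels in this reaction: `CO[Si](OC)(OC)[C@H:9]([CH:7]=[CH2:4])[O:3][C:6]#[N:2]>>CO[Si](OC)(OC)/[CH:9]=[CH:7]/[CH2:4][N:2]=[C:6]=[O:3]`. The step drawn here, read from left to right, is a [3,3]-sigmatropic rearrangement of an allylic cyanate or thiocyanate to an isocyanate or isothiocyanate.

Which bonds are they, then? You have one bond to make, N2-C4, and one to break, O3-C9. Now look at where those atoms sit. In the reactant, `[CH2:4]=[CH:7][C@H:9]([O:3][C:6]#[N:2])[Si](OC)(OC)OC`, O3 links C9 to C6, and C6 carries N2 as the terminal atom of a cyano group. C4 is the terminal methylene of a vinyl group, C7 is the inner carbon of that vinyl group, and C7 is joined to C9. Can you trace the chain of reacting atoms? Go round from N2 to C6, O3, C9, C7 and C4, then back to N2 through the new bond. At the saddle point the reacting atoms form a ring of six atoms.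

What else has to change? Four further bonds change their order. C6-O3 rises to a double bond, and C9-C7 rises to a double bond. C7-C4 drops to a single bond. N2-C6 goes from the triple bond of the cyano group to a double bond. You can see the outcome in the product, `CO[Si](/[CH:9]=[CH:7]/[CH2:4][N:2]=[C:6]=[O:3])(OC)OC`, where C4 is a methylene carrying an isocyanate group through N2, with C6 doubly bonded to both N2 and O3.

And what does this step carry at its reacting atoms? The substituent stands on C9: a trimethoxysilyl group, with its silicon bonded directly to C9 and three methoxy groups on the silicon. C9 also bears one hydrogen, and in the reactant as drawn it is a stereocentre. C7 bears one hydrogen and C4 bears two, and neither carries any other group. In the product the silicon is still on C9, which is now an alkene carbon with its double bond to C7. That double bond is drawn trans, with the stereocentre gone.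

How far have N2-C4 and O3-C9 come at the saddle point, and where does this step stand among its like?

Counted from the minimum at the reactant end of the path, the energies are electronic, at B3LYP-D3(BJ)/def2-SVP in the gas phase; how far a bond has come is measured by the share made of its change in Wiberg bond order from end to end of the path. 10.5 kcal/mol is the barrier, -33.7 kcal/mol the reaction energy. At the saddle point N2-C4 measures 2.56 Å (bond order 0.14) and O3-C9 measures 2.01 Å (bond order 0.37). 35%: so far, on the mean, the two forming and breaking bonds have come at the saddle point; over 162 steps of the class, computed alike, the median is 38%, and the middle eight tenths run from 34% to 41%: this step lies at the lower edge of that span, within a point of its end. Up to a reaction energy of -29.8 kcal/mol, their median, these steps make up the more downhill half, with saddle points at a median of 36%; the other half at 40%: in this class the bonds have come less far at the saddle points of the more downhill steps; this step is of the more downhill half. Its class beside two others computed alike, in the order of their median reaction energies; each gives that median and the median of how far the bonds have come at the saddle points: an allylboration of an aldehyde, 67 steps: -36.4 kcal/mol, 38%; this step's class, 162 steps: -29.8 kcal/mol, 38%; a 1,5-electrocyclisation of a vinyldiazo compound to a 3H-pyrazole, 58 steps: -2.4 kcal/mol, 41%. Eight of ten or more of the steps of this step's class keep within 4 points of its median; allow for as much on a next step of the class; less far the more downhill that next step is. At the more reliable ωB97M-V/def2-TZVP the median reaction energy for the 1,5-electrocyclisation of a vinyldiazo compound to a 3H-pyrazole would be about -9 kcal/mol in place of -2.4 kcal/mol.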